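`C1COC(/[CH:6]=[CH:8]/[CH2:7][O:1][C:9]#[N:2])O1`

N2-C6 has to form and O1-C7 has to break, and the other changes in this step are shifts of bond order along the chain of atoms between those two sites. The whole reaction as drawn: `C1COC(/[CH:6]=[CH:8]/[CH2:7][O:1][C:9]#[N:2])O1>>C1COC([C@@H:6]([N:2]=[C:9]=[O:1])[CH:8]=[CH2:7])O1`.

Starting material: `C1COC(/[CH:6]=[CH:8]/[CH2:7][O:1][C:9]#[N:2])O1`. It has a dioxolane ring of five atoms, two of them oxygens. The ring carbon between the two oxygens carries one hydrogen and the alkene carbon C6. C6 has one hydrogen and a double bond to C8, and the ring and C7 stand trans across that double bond. C7 is a methylene carbon, joined to C8 on one side and O1 on the other. The chain ends in a cyanate group: O1 is bonded to C9, and C9 is triply bonded to N2.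

Product: `C1COC([C@@H:6]([N:2]=[C:9]=[O:1])[CH:8]=[CH2:7])O1`. It is an isomer of the starting material. C8-C6 drops to a single bond and C7-C8 rises to a double bond, which moves the alkene one position along the three-carbon unit. At the other end of the chain, C9-O1 rises to a double bond, and N2-C9 goes from a triple bond to a double bond. The six atoms N2, C9, O1, C7, C8 and C6 are the reacting atoms, and at the transition state they form a ring of six atoms.

Where everything ends up: C6 is now a stereocentre as drawn, with four different groups on it, namely its hydrogen, the dioxolane ring, the isocyanate nitrogen N2 and a vinyl group. That vinyl group is C8 and C7, with C7 as its methylene end. C9 is the central carbon of the isocyanate and O1 its terminal oxygen. The dioxolane ring stays intact and stays on C6.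

This reaction's class has a card, which rests on 46 reactions of our own computing; each is, as drawn, a [3,3]-sigmatropic rearrangement of an allylic cyanate or thiocyanate to an isocyanate or isothiocyanate, and has a path that joins its two ends; all of them vary in the (E) group on the end carbon of the allyl part of the cyanate. Energies are electronic energies at ωB97M-V/def2-TZVP//B3LYP-D3(BJ)/def2-SVP in the gas phase; a barrier counts from the minimum at the reactant end of the path. The card's barriers have a median of 18.0 kcal/mol; eight of ten lie between 13.1 kcal/mol and 19.0 kcal/mol. The card's test on itself: each member is left out in turn and given the median of the others; the mean absolute error is 1.6 kcal/mol, and 76% of the estimates lie within two kcal/mol. This reaction's own estimate, made without it, is 18.0 kcal/mol. Its calculated barrier is 19.0 kcal/mol. Against the card's middle eight tenths this barrier lies at the span's upper edge. The estimate missed by 1.0 kcal/mol, too low; that is smaller than the card's mean error of 1.6 kcal/mol. At the saddle point, N2-C6: between 2.42 Å and 2.59 Å in eight of ten of the card's reactions, 2.49 Å by the card's estimate, 2.46 Å in the calculation; O1-C7: between 2.03 Å and 2.10 Å in eight of ten of the card's reactions, 2.06 Å by the card's estimate, 2.05 Å in the calculation. The saddle point is early, judged by how far the bond changes have come.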